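I look at what is drawn: `Oc1[cH:2][cH:6][c:7](cc1CNc1cccc(C(O)=O)c1)[N+](=O)[O-].[CH3:5]>>[N+](=O)([O-])[C:7]1[C@@H:6]([CH:2]C(=C(CNc2cccc(c2)C(O)=O)C=1)O)[CH3:5]`.

The forecaster thought at once of a carbon-centred radical attacking a ring carbon that bears hydrogen. The change drawn is an addition of a small carbon radical to a carbon of a six-membered aromatic ring. I read the labels next. C5 is the carbon of the methyl radical. C6 is a ring carbon with one hydrogen. C6 has C2 and C7 as ring neighbours. C7 carries the nitro group. One bond forms, C6-C5, and nothing on the drawing breaks. In the product C6 carries both the hydrogen and the methyl group. I commit to that reading.

Now the reasoning from the structures. The forecaster reasoned that the new sigma bond would be paid for with ring delocalisation, and that a real barrier should remain. It argued that joining two separate species at one atmosphere would lose translational and rotational entropy, and that this should add heavily to the free energy barrier. The forecaster thought the unpaired electron in the adduct would be shared over C2 and C7. It expected spin on C7 to spread into the nitro group. That stabilisation should be partly felt at the saddle point. The forecaster judged the methyl radical to be mildly nucleophilic, and it thought the electron-poor carbon near the nitro group would suit such a radical. The hydroxyl group was expected to contribute little, and its electron donation should slightly offset that polar help. The forecaster concluded that attack here should be easier than on a plain benzene ring. It expected an early transition state, with the forming C6-C5 bond long.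

I turn to the calculation, and I need its terms before any energy. Gas-phase free energy (298 K, 1 atm, low modes treated after Grimme) is meant, counted from the isolated molecules. Behind energies and geometries stands OrbMol v2, which is a neural network potential.

Height comes next. The calculation yields a 16.4 kcal/mol barrier. The blind forecast of 14.5 kcal/mol for the barrier lies 1.9 kcal/mol under the calculated value. The two sides of the step compare with a reaction energy of -5.4 kcal/mol between the separated, relaxed molecules of both sides. The barrier belongs to one starting conformer.

Now the geometry. I begin with the two ring bonds at C6, which show C6-C2 at 1.38 Å at the reactant end of the path and a C7-C6 distance of 1.38 Å at the reactant end of the path. Next come a C6-C2 distance of 1.41 Å at the saddle and a C7-C6 distance of 1.40 Å at the saddle point. Then come a C6-C2 distance of 1.50 Å at the path's end and a C7-C6 distance of 1.49 Å at the path's end.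

For the new bond I take a C6-C5 distance of 1.55 Å at the product end as my reference. Against that stands a C6-C5 distance of 2.22 Å at the transition state. The guess of 2.30 Å for C6-C5 is 0.08 Å longer than the calculated value. The potential imitates ωB97M-V with def2-TZVPD. The energy of the separated reactants was raised by four tenths of a kcal/mol, a shift fitted to DFT on steps of this kind.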